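You have two starting structures on the board today: `C[C@@H:5]1[C:1](=O)[NH:2][CH2:9]1` opens the first reaction, and `C=C(N)[N:8]([OH:10])[NH:7]N` opens the second reaction. Begin with the lactam. Walk round its ring and you meet four atoms, C1, N2, C9 and C5, with C5 joined back to C1. C1 is the carbonyl carbon, and its doubly bonded oxygen carries no label. N2 is the amide nitrogen, with one hydrogen of its own. C9 is a methylene group standing between N2 and C5. C5 bears a methyl group and one hydrogen, and it is the one stereocentre of the molecule. So you are looking at a four-membered lactam with a methyl group on the carbon next to the carbonyl. Six heavy atoms in all, and seven bonds to hydrogen.

What does the arrow do to that ring? It opens it in two places, and the right side of the first reaction shows two molecules, `C[CH:5]=[CH2:9]` and `O=[C:1]=[NH:2]`, which are propene and isocyanic acid. Read across the arrow atom by atom. C5-C1 breaks, and C9-N2 breaks. These two bonds lie on opposite sides of the ring and share no atom. C5-C9 rises to a double bond, and the methyl group stays on C5, which gives you propene. N2-C1 rises to a double bond, and C1 ends up doubly bonded to both N2 and the oxygen, which gives you isocyanic acid. Now check the hydrogens. The methyl group, C5, C9 and N2 each bear as many at the end as at the start, and the count of seven stands on both sides of the arrow. What you have at the end that you did not have at the start is a carbon-carbon double bond in one fragment and a chain of nitrogen, carbon and oxygen joined by double bonds in the other, and the ring is gone.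

Now the second reaction's starting molecule, which is an open chain. Its spine is three nitrogens in a row: N8, then N7, then an amino group at the end. N8 carries three groups: the hydroxyl group O10-H10, the neighbour N7, and a carbon that bears an amino group of its own and a terminal methylene by a double bond. N7, in the middle of the chain, carries one hydrogen, H7. That makes seven heavy atoms, two carbons, four nitrogens and one oxygen, and eight bonds to hydrogen. You will find no ring in it. The right side of the second reaction shows `[H][H]` and `C=C(N)[N:8]([O-:10])[N:7]=[NH2+]`, a hydrogen molecule and a molecule with two formal charges. Two hydrogens, H10 and H7, are named for the atoms they start on. O10-H10 breaks, N7-H7 breaks, and H10-H7 forms, so the two hydrogens leave as one molecule. What stays behind keeps all seven heavy atoms in the same order. O10 is now drawn with a negative formal charge, and the terminal nitrogen, which keeps its two hydrogens, is drawn with a positive one and doubly bonded to N7. The amino-bearing carbon and its methylene end look as they did at the start. Count the hydrogens once more: eight bonds on the left, and on the right six in the charged molecule plus one in the hydrogen molecule.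

Now lay the two drawings next to each other. Each has one neutral molecule on the left and two molecules on the right. Each shows two bonds breaking. In the first reaction those two bonds join heavy atoms, a carbon to a carbon and a carbon to a nitrogen, and a ring comes apart. In the second reaction those two bonds each end at a hydrogen, and an open chain stays an open chain. The first reaction ends with two neutral molecules, the second reaction with one neutral hydrogen molecule beside a molecule that bears a positive and a negative charge. Read side by side, one or more of the bonds that form or break in the second reaction end at a hydrogen atom, in the first reaction none does; both start from one molecule and end as more than one; the two are paired because their electronic barriers lie within 5.0 kcal/mol, their heavy atoms within three, they share no molecule and are not of one class.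

Each arrow also passes through one transition state with its own ring of reacting atoms. In the lactam C1, N2, C9 and C5 form a ring of four atoms at the transition state. In the second reaction H10, O10, N8, N7 and H7 form a ring of five atoms at the transition state. Each barrier is counted from the minimum at the reactant end of the path; all stand at ωB97M-V/def2-TZVP on geometries from B3LYP-D3(BJ)/def2-SVP in the gas phase. A frequency calculation at B3LYP-D3(BJ)/def2-SVP gives the zero-point and thermal terms; the temperature is 298.15 K. For the first reaction, in kcal/mol: 55.7 in electronic energy, 52.8 with zero-point energy, 53.1 as an enthalpy, 52.3 as a free energy (harmonic, 1 atm), 52.5 as a free energy (low modes after Grimme, 1 M). The second reaction's barrier in kcal/mol: electronic energy 55.8; with zero-point energy 50.8; enthalpy 50.4; free energy (harmonic, 1 atm) 51.2; free energy (low modes after Grimme, 1 M) 51.3.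

Look once more at the left side of each drawing: one neutral molecule stands there, the lactam in the first reaction and the nitrogen chain in the second reaction. Moving the standard state from 1 atm to 1 M leaves both free-energy barriers as they are: in each reaction one species goes in and one saddle point comes out. Apart from the standard state, the last step moves the first reaction's barrier by +0.2 and the second's by +0.1 kcal/mol: the low modes' treatment after Grimme. In electronic energy the two barriers lie within 1.0 kcal/mol of each other; in free energy (low modes after Grimme, 1 M) the first reaction's is the higher by 1.2 kcal/mol. Zero-point energy gives +2.1, the step to enthalpy +0.7, the step to free energy -1.6 and the last step +0.1 kcal/mol to the first reaction's barrier less the second's: in sum +1.3 kcal/mol, from -0.1 kcal/mol in electronic energy to +1.2 kcal/mol in free energy (low modes after Grimme, 1 M); a plus raises the first reaction's barrier against the second's. No other step moves the gap as far as zero-point energy does; that step leads in 81 of every 100 pairs of this kind (a hydrogen at the changing bonds in one reaction alone; both from one molecule to more than one) drawn as this one is, computed alike, in which one step leads at all; what zero-point energy gives, the step to free energy takes back in part. Adding zero-point energy moves the second reaction's barrier by -5.0 and the first reaction's by -2.9 kcal/mol: the second reaction's step is the lower by 2.1 kcal/mol.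

In the second reaction N7-H7 sits on the middle nitrogen of the chain, right next to N8, with the amino group at the end of the chain on its other side. Count the bonds to hydrogen on each drawing, and above 2,500 cm-1 the first reaction has seven modes in the reactant and seven at the saddle point, the second eight and six; in both the first count equals the number of bonds to hydrogen atoms; the second reaction has two such modes fewer at its saddle point and two bonds to hydrogen that break, N7-H7 and O10-H10; the first reaction has none fewer and none that breaks. Split each reaction's stretches of bonds to hydrogen from everything else, and of the two zero-point steps the modes above 2,500 cm-1 give +0.3 in the first reaction and -9.8 kcal/mol in the second, 10.1 kcal/mol apart, the lower in the second reaction; all other modes together give -3.2 in the first and +4.8 kcal/mol in the second. Place the lactam ring next to the nitrogen chain once more, and in this pair, as in 82 of 100 of its kind, the lower zero-point step is that of the reaction with a hydrogen among the atoms whose bonds form or break; here every pair of the kind is counted, whichever step leads, and only the two zero-point steps are compared. The modes above 2,500 cm-1 are the stretches of the bonds to hydrogen; in the second reaction the two bonds to hydrogen that break have no such stretch at the saddle point, and these stretches' zero-point energy comes off the barrier; the modes above 2,500 cm-1 put 10.1 kcal/mol between the two zero-point steps, and all other modes together take back 8.0 kcal/mol of it.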